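`O=C(C(F)(F)F)[C:4]1=[CH:8][CH:1]=[CH:7][C@H:5]1[SiH3:2]`

The reactant is a cyclopentadiene that carries two substituents on adjacent ring carbons. C5 is the one saturated ring carbon, and it bears the silyl group and one hydrogen. Its neighbour C4 is a double-bond carbon with no hydrogen, and it bears the trifluoroacetyl group, whose carbonyl carbon is bonded directly to the ring and also carries a trifluoromethyl group. On the other side of C5 stands C7, which bears one hydrogen and no substituent. C8 and C1 complete the ring, each with one hydrogen. The ring double bonds are C8-C4 and C7-C1, and C1-C8 is the single bond between them. The reaction as drawn is `O=C(C(F)(F)F)[C:4]1=[CH:8][CH:1]=[CH:7][C@H:5]1[SiH3:2]>>O=C(C(F)(F)F)[C:4]1=[CH:5][C@H:7]([SiH3:2])[CH:1]=[CH:8]1`.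

Reading across the arrow, the silyl group has left C5 and stands on C7, the adjacent ring carbon on the side away from C4. Si2-C5 breaks and Si2-C7 forms in the same step. C7 is now the saturated ring carbon, and C5 has become a double-bond carbon that keeps its one hydrogen. The ring bonds change along with this: C7-C1 drops to a single bond, C1-C8 rises to a double bond, C8-C4 drops to a single bond and C5-C4 rises to a double bond. C4 therefore remains a double-bond carbon, now joined doubly to C5 in place of C8. How high is the saddle point on the way from one structure to the other?

Energies are electronic, at B3LYP-D3(BJ)/def2-SVP; the barrier is counted from the minimum at the reactant end of the path; each number in a solvent rests on single points at the gas-phase geometries and is set against the gas phase; 0.5 kcal/mol or less counts as about the same. For the passage of silicon from C5 to C7, the calculation gives a barrier of 11.8 kcal/mol in the gas phase. Reactant and product are isomers, each with a five-membered ring, two ring double bonds, a silyl group and a trifluoroacetyl group. With the conductor-like model, acetonitrile lowers the barrier by 0.8 kcal/mol; toluene lowers it by 0.4 kcal/mol: the second counts as about the same as in the gas phase. With SMD, acetonitrile lowers the barrier by 0.8 kcal/mol; toluene lowers it by 0.3 kcal/mol: the second counts as about the same as in the gas phase. The conductor-like model and SMD lie within 0.5 kcal/mol of each other in the barrier, for each solvent. The trifluoroacetyl group stands on C4 on both sides of the arrow. The charges are IAO charges. The labelled atoms are the silicon Si2 and the five ring carbons C1, C4, C5, C7 and C8; at them Si2-C5 breaks, Si2-C7 forms, C5-C4 and C1-C8 rise to double bonds, and C7-C1 and C8-C4 drop to single bonds. At the transition state the labelled atoms bear about as much charge, signs aside, as at the reactant end of the path. Take 100 steps computed alike whose labelled atoms bear about as much charge, signs aside, at the transition state: acetonitrile in the conductor-like model lowers the barrier in 51 of them, leaves it about the same in 33 and raises it in 16; this step is among the 51 with the lower barrier; in SMD acetonitrile lowers this step's barrier.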